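Which bonds change in the step `FC(F)(F)/[N:5]=[CH:7]/[O:2][c:1]1ccccc1>>FC(F)(F)[N:5]([CH:7]=[O:2])[c:1]1ccccc1`, what stands at the reacting atoms, and where does its computed barrier stand within its class? The step drawn here, read from left to right, is a Chapman rearrangement. C1-N5 has to form and C1-O2 has to break. In the reactant `FC(F)(F)/[N:5]=[CH:7]/[O:2][c:1]1ccccc1`, C1 is a carbon of an otherwise unsubstituted six-membered benzene ring, and it carries O2. O2 has a single bond to C7. C7 bears one hydrogen and has a double bond to N5, whose one other partner is the carbon of a trifluoromethyl group. O2 and N5 are both bonded to C7, so C1 passes between two atoms attached to one carbon. In the product `[O:2]=[CH:7][N:5]([c:1]1ccccc1)C(F)(F)F`, a formamide, N5 has three single bonds: to the trifluoromethyl carbon, to C1 and to C7. O2-C7 rises to a double bond, and C7-N5 drops to a single bond. O2 is bonded to C7 alone in the product. Neither structure carries a formal charge.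

The geometries are those optimised in the gas phase, and a solvent model enters by single-point energies on them; barriers are told in electronic energy, at B3LYP-D3(BJ)/def2-SVP; barriers are heights above the reactant at its lowest located minimum. For this step a barrier of 48.6 kcal/mol in the gas phase stands beside one of 48.1 kcal/mol in a conductor-like polarizable continuum model of acetonitrile; the shift with the change of medium is -0.5 kcal/mol. With 151 steps of this class counted, this change of medium moves the barrier by -2.1 kcal/mol in the median; -3.5 kcal/mol to -1.1 kcal/mol covers eight of ten steps; this step belongs to those counted and lies above that span. When a further step of the class is taken up, take 2.1 kcal/mol off its barrier in the gas phase to estimate the one in the conductor-like model of acetonitrile; the margin that goes with the estimate is 1.4 kcal/mol (so far does the span reach from its median); the margin speaks of the shift alone and leaves open whether the continuum model is right; more than half of the median shift is margin here (1.4 kcal/mol of 2.1 kcal/mol): the direction carries to a further step, the size much less so. For the step at hand, 48.6 kcal/mol less 2.1 kcal/mol gives 46.5 kcal/mol; in the conductor-like model of acetonitrile the calculation finds 48.1 kcal/mol; the gap, 1.6 kcal/mol, lies outside the margin; without the 2.1 kcal/mol of the rule the gap is 0.5 kcal/mol, the smaller of the two: here the 2.1 kcal/mol takes the estimate further off.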